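In `[CH:1]#[N+:2][NH-:8].Fc1ccc([CH:3]=[O:9])cc1>>Fc1ccc([C@@H:3]2[NH:8][N:2]=[CH:1][O:9]2)cc1`, the nitrile imine carries one hydrogen on each end of its chain: C1 bears a hydrogen and N8 bears a hydrogen. N2 stands between them with a formal positive charge, and N8 has a formal negative charge. In the aldehyde, the carbonyl carbon C3 is bonded to a hydrogen and to a benzene ring, and that ring carries a fluorine para to C3. As drawn, from left to right, this step is a 1,3-dipolar cycloaddition of a nitrile imine to a carbonyl group.

The nitrile imine is a chain of three atoms, with a triple bond drawn between C1 and N2 and a single bond drawn between N2 and N8. Its two ends, C1 and N8, are the atoms that take up the new bonds. The aldehyde supplies the double bond between C3 and O9. Two bonds form: C1-O9 links the carbon end of the chain to the carbonyl oxygen, and N8-C3 links the nitrogen end to the carbonyl carbon. O9-C3 drops to a single bond. C1-N2, a triple bond as drawn, appears as a double bond in the product, and N2-N8 is drawn single on both sides. Each hydrogen stays on its atom, and the fluorinated ring takes part in none of these changes. At the saddle point the reacting atoms form a ring of five atoms. The product, `Fc1ccc([C@@H:3]2[NH:8][N:2]=[CH:1][O:9]2)cc1`, is neutral and holds a new five-membered ring containing O9, and C3 is now a stereocentre bearing the fluorinated ring.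

Electronic energies in the gas phase, barriers from the separated molecules; both levels on geometries from B3LYP-D3(BJ)/def2-SVP. This step's barrier is 8.7 kcal/mol at M06-2X/def2-TZVP and 7.1 kcal/mol at ωB97M-V/def2-TZVP: it moves by -1.6 kcal/mol. For that change the class's median is -2.0 kcal/mol over 39 steps computed alike; eight of ten lie between -3.3 kcal/mol and -1.5 kcal/mol; this step lies inside that span. In eight of ten or more of these steps the class's median, added to the barrier at M06-2X/def2-TZVP, gave the barrier at ωB97M-V/def2-TZVP to within 1.3 kcal/mol: on a next step of the class computed alike allow for that much. For this step the sum is 6.7 kcal/mol and the barrier at ωB97M-V/def2-TZVP 7.1 kcal/mol: 0.4 kcal/mol apart, within the allowance; taken as it is, the barrier at M06-2X/def2-TZVP misses that at ωB97M-V/def2-TZVP by 1.6 kcal/mol; this step is one of the 39 steps counted.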